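The forecaster thought first of a three-atom dipole meeting a triple bond. As drawn, partner A is `[CH2-:9]/[N+:3](C)=[CH:5]\c1ccccc1`, which bears N3, C5 and C9, and partner B is `[CH:4]#[C:7]C(C)=O`, which bears C4 and C7. In partner A the positively charged nitrogen N3 lies between two carbon termini: C9, a methylene carbon that carries the formal negative charge, and C5, which carries the phenyl group. In partner B the acetyl group stands on C7, and C4 is the terminal carbon of the alkyne. The product `CC(=O)[C:7]1=[CH:4][C@@H:5](c2ccccc2)[N:3](C)[CH2:9]1` is a five-membered ring with one nitrogen atom, in which the formal charges have disappeared. Two bonds form, C5-C4 and C9-C7, and no bond breaks.

The forecaster reasoned that the acetyl group would draw electrons out of the alkyne and make the terminal carbon its electrophilic end. It thought that the phenyl group would stabilise developing charge at the benzylic terminus and make that terminus the more polarizable one. The contact from the benzylic carbon to the terminal alkyne carbon was therefore expected to be the tighter of the two at the saddle point. The contact from the methylene terminus to the acetyl-bearing carbon was expected to stay longer, because the forecaster judged that carbon to be the less electrophilic and the less accessible one. On the energy, the forecaster argued that a very reactive dipole and an activated alkyne should need only a low climb from their preformed complex, and that neither fragment would have to deform much. From a low climb and a strong release of energy the forecaster inferred that the transition state should come early, with both new contacts still long.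

The geometry comes before any energy. At the optimised saddle point the reacting atoms form a ring of five atoms, and the contact at the benzylic carbon appears as C5-C4 at 2.29 Å at the transition state. On this distance, the forecast of 2.22 Å for C5-C4 was 0.07 Å too short, which counts as a hit. The other closure, at the methylene carbon, is found as C9-C7 at 2.63 Å. The forecast of 2.52 Å for C9-C7 was 0.11 Å too short, which counts as a hit. For reference, the ring as completed has C5-C4 at 1.51 Å at the product end of the path and C9-C7 at 1.51 Å.

A length says how close two atoms are; how much bonding exists between them is a separate question, and it needs a definition: by bond order is meant the Wiberg bond order in the IAO basis, by charge the IAO charge, at B3LYP-D3(BJ)/def2-SVP. On that measure, C5-C4 has made 24% of its change in bond order at the transition state, and C9-C7 has made 12% of its change in bond order. Across the pair, the two forming bonds have made 18% of their change in bond order on average. Regarding the place of the saddle point on the path, the blind forecast that the transition state would be early holds: the saddle point is early. The path itself was followed as well, and along the path the bonds change in one stage. The electron count of the fragments also shifts, since partner A has given up 0.26 e of charge at the transition state.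

What remains is the energy, and a convention has to be fixed for it: the level is ωB97M-V/def2-TZVP//B3LYP-D3(BJ)/def2-SVP in the gas phase and the energies are given in electronic energy, unless something else is named; a barrier is counted from the complex of the two partners. The deformation of the fragments can be priced separately. Bringing the dipole into shape takes 6.5 kcal/mol of electronic energy to distort partner A into its transition-state shape at B3LYP-D3(BJ)/def2-SVP in the gas phase. The alkyne requires 5.9 kcal/mol of electronic energy to distort partner B into its transition-state shape at B3LYP-D3(BJ)/def2-SVP in the gas phase. Against these costs stands an electronic interaction energy of -20.4 kcal/mol between the two distorted partners at the transition state at B3LYP-D3(BJ)/def2-SVP in the gas phase. The ring closure as a whole has a reaction energy in electronic energy between the minima at the two ends of the path at ωB97M-V/def2-TZVP//B3LYP-D3(BJ)/def2-SVP in the gas phase that comes to -81.3 kcal/mol. How much the height of the saddle point depends on the functional was tested on fixed geometries: keeping the structures of the saddle point and of the minima on both sides as B3LYP-D3(BJ)/def2-SVP gave them, the barrier in electronic energy above the complex of the two partners in the gas phase is 2.9 kcal/mol at B3LYP-D3(BJ)/def2-SVP, 2.7 kcal/mol at B3LYP/6-31G(d), 1.0 kcal/mol at PBE0-D3(BJ)/def2-TZVP, 3.8 kcal/mol at ωB97X-D/def2-TZVP and 3.0 kcal/mol at ωB97M-V/def2-TZVP. As to that height, the blind forecast of 9.0 kcal/mol for the barrier in electronic energy above the complex of the two partners at ωB97M-V/def2-TZVP//B3LYP-D3(BJ)/def2-SVP in the gas phase was 6.0 kcal/mol too high.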